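The bond that has to break in `Cc1ccc([C@@:4]2(C)[CH2:7][CH:9]=[N:2]2)cc1>>Cc1ccc(/[C:4](C)=[N:2]\[CH:9]=[CH2:7])cc1` is C7-C4, and the double bonds of the product join atoms that were already neighbours in the ring.

As drawn, from left to right, this step is a four-electron ring opening of a 1-azetine.

Read the drawing atom by atom. The reactant has a four-membered ring with one nitrogen in it. Opening that ring leaves a chain of four heavy atoms. N2-C4 rises to a double bond, C7-C9 rises to a double bond, and C9-N2 drops to a single bond.

Next, what sits on the reacting atoms. C4 carries a methyl group and a para-methylphenyl ring as well as its two ring bonds. C7 is a plain methylene, C9 has one hydrogen, and N2 has none.

A chemist planning to use this ring wants a few things settled. How long is C7-C4 at the top of the path? Do the double bonds shift in the same event as the break, or does the path stop at an intermediate along the way? Does either end of the breaking bond pick up charge? What does the opening cost, and where does it end?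

Start with the stretch: the path begins with a C7-C4 distance of 1.57 Å at the reactant end of the path and reaches a C7-C4 distance of 2.17 Å at the transition state. On the matter of an intermediate, the path runs in one stage.

How far has each bond come? For this, charges are IAO charges and bond orders are Wiberg bond orders in the IAO basis. The calculation finds C7-C4 with a bond order of 0.51 at the transition state, and C7-C4 stands at 50% of its change in bond order. Around the ring, the transition state has C7-C9 with a bond order of 1.32, N2-C4 with a bond order of 1.26 and C9-N2 with a bond order of 1.62. Where does this point lie between the two ends? The saddle point is central.

Now the two ends of the breaking bond, each seen at both points. The methylene end pairs C7 with a charge of -0.29 e at the reactant end of the path with C7 with a charge of -0.37 e at the transition state. The end bearing the methyl group and the aryl ring pairs C4 with a charge of 0.15 e at the reactant end of the path with C4 with a charge of 0.21 e at the transition state.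

That leaves the cost. What follows is free energy (low modes after Grimme, 1 atm) at B3LYP-D3(BJ)/def2-SVP in the gas phase wherever nothing else is named, with each barrier counted from the reactant at its lowest located minimum. Opening the ring takes a 30.5 kcal/mol barrier in free energy (low modes after Grimme, 1 atm) above the reactant at its lowest located minimum at B3LYP-D3(BJ)/def2-SVP in the gas phase. For the open-chain product `C=C/N=C(/C)c1ccc(C)cc1`, the step ends with a reaction energy of -11.7 kcal/mol in free energy (low modes after Grimme, 1 atm) between the separate, relaxed molecules of the two sides at B3LYP-D3(BJ)/def2-SVP in the gas phase.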